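What could the forecaster see? Only the drawing, the list of changing bonds and the question. No energy, no distance, no bond order. I start from the same place.

The reactant is `CCOCC=O`, with labels `O=[CH:8][CH2:6][O:7][CH2:9][CH3:3]`. I trace the reacting atoms: C3, C9, O7, C6, C8, H3. Six atoms, so the transition state is a ring of six. H3 sits on the methyl carbon C3. It has to end up on the aldehyde carbon C8. That means C3-H3 breaks and C8-H3 forms. The ether bond C9-O7 breaks. The carbon-carbon bond C6-C8 breaks. C3-C9 rises to a double bond. O7-C6 rises to a double bond. Three fragments come out: `C=C` and two molecules of `C=O`.

Now the forecast. The forecaster reasoned that the cost would be great because three ring sigma bonds break while only one forms. It reasoned that the new pi bonds would pay back only when the fragments come close to planar. The forecaster thought the carbonyl on C8 would offer scant help, since C8 would merely swap a carbon for a hydrogen. It reasoned that the methyl hydrogens are unactivated, so the hydrogen transfer should be expensive. The barrier was therefore expected to be high. The forecaster expected C6-C8 to be greatly stretched at the saddle point. It expected H3 to be roughly shared between its two carbons. Its guess for the position of the transition state was central.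

Now the calculation. I take the geometry before anything else. The saddle point shows 1.32 Å for C8-H3 and 1.40 Å for C3-H3 and 2.01 Å for C9-O7 and 2.06 Å for C6-C8 at the transition state. For scale, the calculation gives C6-C8 measuring 1.52 Å at the reactant end of the path and C9-O7 measuring 1.42 Å. The hydrogen started with C3-H3 measuring 1.10 Å.

How far has each bond gone? A convention is needed here: by bond order is meant the Wiberg bond order in the IAO basis, by charge the IAO charge, at B3LYP-D3(BJ)/def2-SVP. The calculation finds that C8-H3 has covered 52% of the way to its product bond order at the transition state, and that C6-C8 has covered 63% of the way to its product bond order. Over the whole ring, on average the four forming and breaking bonds stand at 59% of their change in bond order. On the two heavy-atom cleavages, at the transition state, C6-C8 and C9-O7 are about equally far along. As for the course of the path, the path has a single stage.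

Now the energy. The convention: what follows is electronic energy at ωB97M-V/def2-TZVP on geometries from B3LYP-D3(BJ)/def2-SVP in the gas phase wherever nothing else is named, with each barrier counted from the minimum at the reactant end of the path. The calculation gives a barrier of 90.4 kcal/mol in electronic energy above the minimum at the reactant end of the path at ωB97M-V/def2-TZVP//B3LYP-D3(BJ)/def2-SVP in the gas phase. For the fragmentation as a whole it gives a reaction energy of 36.5 kcal/mol in electronic energy between the minima at the two ends of the path at ωB97M-V/def2-TZVP//B3LYP-D3(BJ)/def2-SVP in the gas phase.

I go through the guesses one by one. On the hydrogen's new bond, the blind forecast of 1.40 Å for C8-H3 at the transition state came out 0.08 Å too long, which counts as a hit. On the carbon-carbon bond, the forecast of 2.05 Å for C6-C8 came out 0.01 Å too short, which counts as a hit. On the position along the path, the blind forecast that the transition state would be central holds: the transition state is central. On the height, the blind forecast of 62.0 kcal/mol for the barrier in electronic energy above the minimum at the reactant end of the path at ωB97M-V/def2-TZVP//B3LYP-D3(BJ)/def2-SVP in the gas phase came out 28.4 kcal/mol too low.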